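`FC(F)(F)c1cccc([C:5]#[N+:7][O-:9])c1.C[C:4]#[CH:1]`

Structures first. C5 carries an aryl ring with a trifluoromethyl group in the meta position, and C5 is bound to N7, which is bound to O9. N7 holds the formal plus charge and O9 the formal minus charge. On the other molecule, C4 carries a methyl group and C1 carries a hydrogen.

The step as drawn: `FC(F)(F)c1cccc([C:5]#[N+:7][O-:9])c1.C[C:4]#[CH:1]>>C[c:4]1[c:5](-c2cccc(C(F)(F)F)c2)[n:7][o:9][cH:1]1`. The step drawn here, read from left to right, is a 1,3-dipolar cycloaddition of a nitrile oxide to an alkyne. Two bonds form, C5-C4 and O9-C1, which closes a ring of five atoms in the product: C1, C4, C5, N7 and O9.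

Now the forecaster's view, from the structures alone. The forecaster reasoned that the meta trifluoromethyl group would withdraw electron density and speed the addition slightly. The forecaster judged that this effect on the barrier would stay small because the ring would not be strongly conjugated through the meta position. The forecaster expected the methyl group to help slightly as a weak donor. It reasoned that the step would be strongly exothermic because two pi bonds would be traded for two sigma bonds and the new ring would bring a further gain.

For everything below, unless something else is named, barriers are counted from the separated molecules and given in electronic energy, in the gas phase, at ωB97M-V/def2-TZVP//B3LYP-D3(BJ)/def2-SVP. The calculation finds a barrier of 16.7 kcal/mol at ωB97M-V/def2-TZVP//B3LYP-D3(BJ)/def2-SVP in the gas phase, in electronic energy, above the separated molecules. The blind forecast of 14.5 kcal/mol for the barrier in electronic energy above the separated molecules at ωB97M-V/def2-TZVP//B3LYP-D3(BJ)/def2-SVP in the gas phase lies 2.2 kcal/mol under the calculated value.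

Next, the kinds of energy, one at a time. Zero-point energy brings a barrier of 17.5 kcal/mol at ωB97M-V/def2-TZVP//B3LYP-D3(BJ)/def2-SVP in the gas phase, in electronic energy with zero-point energy, above the separated molecules. With enthalpy comes a barrier of 17.0 kcal/mol at ωB97M-V/def2-TZVP//B3LYP-D3(BJ)/def2-SVP in the gas phase, in enthalpy, above the separated molecules. The harmonic free energy shows a barrier of 27.9 kcal/mol at ωB97M-V/def2-TZVP//B3LYP-D3(BJ)/def2-SVP in the gas phase, in free energy (harmonic, 1 atm), above the separated molecules. The low-mode treatment after Grimme shows a barrier of 29.0 kcal/mol at ωB97M-V/def2-TZVP//B3LYP-D3(BJ)/def2-SVP in the gas phase, in free energy (low modes after Grimme, 1 atm), above the separated molecules. A standard state just fixes the pressure or concentration at which every species is counted in a free energy, and for dissolved species the convention is a fixed molar concentration. On that molar footing the harmonic treatment has a barrier of 26.1 kcal/mol at ωB97M-V/def2-TZVP//B3LYP-D3(BJ)/def2-SVP in the gas phase, in free energy (harmonic, 1 M), above the separated molecules. The Grimme treatment on the same footing has a barrier of 27.1 kcal/mol at ωB97M-V/def2-TZVP//B3LYP-D3(BJ)/def2-SVP in the gas phase, in free energy (low modes after Grimme, 1 M), above the separated molecules.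

Now the zero of the count. The minimum at the reactant end is a starting point of its own: the complex of the two molecules. From there the calculation puts a barrier of 21.8 kcal/mol at ωB97M-V/def2-TZVP//B3LYP-D3(BJ)/def2-SVP in the gas phase, in electronic energy, above the complex of the two partners. The same zero on the molar footing gives a barrier of 22.4 kcal/mol at ωB97M-V/def2-TZVP//B3LYP-D3(BJ)/def2-SVP in the gas phase, in free energy (harmonic, 1 M), above the complex of the two partners.

Last, where the step leads. The two sides show a -82.4 kcal/mol reaction energy at ωB97M-V/def2-TZVP//B3LYP-D3(BJ)/def2-SVP in the gas phase, in electronic energy, between the separate, relaxed molecules of the two sides. The blind forecast of -66.0 kcal/mol for the reaction energy in electronic energy between the separate, relaxed molecules of the two sides at ωB97M-V/def2-TZVP//B3LYP-D3(BJ)/def2-SVP in the gas phase lies 16.4 kcal/mol over the calculated value. The path has a -77.3 kcal/mol reaction energy at ωB97M-V/def2-TZVP//B3LYP-D3(BJ)/def2-SVP in the gas phase, in electronic energy, between the minima at the two ends of the path. The geometry level itself has a -71.4 kcal/mol reaction energy at B3LYP-D3(BJ)/def2-SVP in the gas phase, in electronic energy, between the minima at the two ends of the path.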